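How far along its path does the saddle point of the step `O=c1o[cH:7][cH:2][cH:6][c:3]1F.C[Si](C)(C)[C:9]#[CH:5]>>C[Si](C)(C)[C:9]1=[CH:5][C@H:7]2OC(=O)[C@:3]1(F)[CH:6]=[CH:2]2` lie, and where does that place the step among others of its class?

On C3 of `O=c1o[cH:7][cH:2][cH:6][c:3]1F` sits a fluorine atom, and right next to C3 stands the unlabelled carbonyl carbon. C7, at the other end of the diene unit, carries one hydrogen and is bonded to the ring oxygen. C6 and C2, the two atoms between those ends, carry one hydrogen each. In `[CH:5]#[C:9][Si](C)(C)C`, C9 carries the trimethylsilyl group, and C5, the terminus of the triple bond, carries one hydrogen. The cyclic partner is a six-membered ring of five carbons and one oxygen, with the carbonyl group on a carbon bonded to the ring oxygen.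

The step drawn here, read from left to right, is a Diels-Alder reaction of a 2-pyrone with an alkyne.

Two bonds form, C3-C9 and C7-C5. The carbon bearing fluorine therefore meets the carbon bearing silicon, and the carbon bonded to the ring oxygen meets the alkyne carbon bearing hydrogen. None of the bonds breaks; the other changes are changes of bond order. Read with alternating single and double bonds in the ring of the pyrone, C6-C2 rises to a double bond, while C3-C6 drops to a single bond and C2-C7 drops to a single bond. In the alkyne, C9-C5 drops to a double bond.

The product `C[Si](C)(C)[C:9]1=[CH:5][C@@H:7]2[CH:2]=[CH:6][C@@:3]1(F)C(=O)O2` is bicyclic, with C3 and C7 as its bridgeheads. Three bridges of two atoms each join them: C6 and C2 with their double bond, C9 and C5 with theirs, and the carbonyl carbon with the ring oxygen, the ester link of the pyrone, which stays in place. C3 now bears the fluorine atom, the carbonyl carbon, C6 and C9. C7 bears its hydrogen, the ring oxygen, C2 and C5. The trimethylsilyl group stays on C9, directly beside the bridgehead that bears fluorine, and the hydrogen on C5 stands beside the bridgehead that bears oxygen.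

Energies are electronic, at B3LYP-D3(BJ)/def2-SVP in the gas phase, counted from the complex of the two partners; how far a bond has come means the share made of its change in Wiberg bond order between the path's two ends. 21.4 kcal/mol is the barrier, -27.5 kcal/mol the reaction energy. The saddle point in numbers: C3-C9 2.43 Å (bond order 0.25) and C7-C5 2.06 Å (bond order 0.42). There the two forming bonds have come 34% of their way on the mean; in its class, 157 steps computed alike, the median is 33% and eight of ten lie between 31% and 35%: this step lies at the upper edge of that span, within a point of its end. Up to a reaction energy of -31.9 kcal/mol, their median, these steps make up the more downhill half, with saddle points at a median of 32%; the other half at 34%: in this class the bonds have come less far at the saddle points of the more downhill steps; this step is of the less downhill half. Three classes, computed alike and ordered by their median reaction energies, each with that median and, behind it, the median of how far the bonds have come at its saddle points: 78 steps of the kind an oxidation of a sulfide or thiophene at sulfur by a peracid: -41.9 kcal/mol, 26%; this step's own class, 157 steps: -31.9 kcal/mol, 33%; 344 steps of the kind a [1,7]-sigmatropic hydrogen shift: -0.8 kcal/mol, 50%. In this step's class the bonds have come within 2 points of the class's median in eight of ten or more of the steps: so much to allow for on a next step of the class; less far the more downhill that next step is. At the more reliable ωB97M-V/def2-TZVP the median reaction energy for the oxidation of a sulfide or thiophene at sulfur by a peracid would be about -52 kcal/mol in place of -41.9 kcal/mol.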